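`COC(OC)/[CH:8]=[S+:3]/[O-:4].FC(F)(F)[C:9]#[CH:6]>>COC(OC)[C@H:8]1[S:3][O:4][CH:6]=[C:9]1C(F)(F)F`

`CC(C)/[CH:8]=[S+:3]/[O-:4].FC(F)(F)[C:9]#[CH:6]>>CC(C)[C@H:8]1[S:3][O:4][CH:6]=[C:9]1C(F)(F)F`

The two reactions shown share their class: either one, taken from left to right as drawn, is a 1,3-dipolar cycloaddition of a sulfine (a thiocarbonyl oxide) to an alkyne.

One group separates the two reactions: the dimethoxymethyl member has a dimethoxymethyl group on C8, and the isopropyl member has an isopropyl group there. The left-hand side of each reaction holds two separate molecules. One is the sulfine, with a double bond C8-S3, a positive formal charge on S3 and a negative one on O4. The other is the alkyne, with a triple bond C9-C6, a trifluoromethyl group on C9 and a hydrogen on C6. The right-hand side of each reaction is a single neutral molecule built on a five-membered ring of C8, S3, O4, C6 and C9.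

In both members the right-hand side has two bonds that the left-hand side lacks: C8-C9 and O4-C6. No atom pair bonded on the left-hand side comes apart. C8-S3 drops to a single bond, the triple bond C9-C6 stands as a ring double bond, and the formal charges on S3 and O4 are gone. The changed group sits directly on C8 on both sides, on an atom whose bonds change. On the right-hand side, that makes it a substituent on the ring carbon joined to S3 and C9.

At neither level is a structure relaxed again: reactants and products stand as optimised at B3LYP-D3(BJ)/def2-SVP; what is compared throughout is the electronic reaction energy in the gas phase; a reaction energy is, for both members, the difference between the separate, relaxed molecules of the two sides, left-hand side subtracted from right-hand side; which member has the lower, that is the more negative, reaction energy is said only for differences above 1.0 kcal/mol.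

At B3LYP-D3(BJ)/def2-SVP, -77.7 kcal/mol is computed as the reaction energy of the dimethoxymethyl member, -75.5 kcal/mol as that of the isopropyl member; the difference comes to 2.2 kcal/mol, and the lower value belongs to the dimethoxymethyl member.

The dimethoxymethyl member has a reaction energy of -55.6 kcal/mol at B3LYP-D3(BJ)/def2-TZVP, the isopropyl member one of -54.4 kcal/mol: the dimethoxymethyl member is lower in reaction energy by 1.2 kcal/mol.

Subtracting the dimethoxymethyl member's reaction energy from the isopropyl member's gives the energy of a formal exchange: the isopropyl member's reaction forwards, the dimethoxymethyl member's backwards.

From B3LYP-D3(BJ)/def2-SVP to B3LYP-D3(BJ)/def2-TZVP, +22.1 kcal/mol is the shift of the dimethoxymethyl member's reaction energy and +21.1 kcal/mol that of the isopropyl member's: the difference goes from +2.2 kcal/mol to +1.2 kcal/mol, a change of 1.0 kcal/mol.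

Within the class (566 counted pairs from 461 reactions), a pair's difference changes by a median of 0.6 kcal/mol, against 18.9 kcal/mol for a reaction energy alone, both as sizes; in eight pairs out of ten the change is 1.3 kcal/mol or less; 435 pairs can be ranked at B3LYP-D3(BJ)/def2-SVP, and at B3LYP-D3(BJ)/def2-TZVP the ranking is unchanged in 389, reversed in none and lost, as too close, in 46; this pair is part of that count.

Given a further pair from this class, estimate the difference at B3LYP-D3(BJ)/def2-TZVP by the one at B3LYP-D3(BJ)/def2-SVP; eight times out of ten the two lie within 1.3 kcal/mol; of the 435 ranked pairs the ranking survives in 389; the 0.6 kcal/mol of a difference compares with 18.9 kcal/mol for a reaction energy on its own: at least double; whether either level is right in itself, these counts do not say.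

For this pair the rule is off by 1.0 kcal/mol, a miss within the 1.3 kcal/mol that covers eight pairs in ten; and the dimethoxymethyl member keeps the lower reaction energy from B3LYP-D3(BJ)/def2-SVP to B3LYP-D3(BJ)/def2-TZVP.

How often such an estimate holds was counted on some computed cases of the class; for further cases it may hold less often.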